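The bonds to make and break can be read straight from `Cl[C:7][CH2:2]C1CCCC1>>Cl/[CH:7]=[CH:2]/C1CCCC1`: H2-C7 forms and H2-C2 breaks. As drawn, from left to right, this step is a 1,2-shift of hydrogen in a singlet carbene. In the reactant, C7 carries the chlorine and is joined to C2, while C2 carries H2, a further hydrogen and the cyclopentyl ring. That ring has five carbons on both sides of the arrow. In the product, the former H2 is bonded to C7, which keeps its chlorine, and C2 is left with one hydrogen and the ring. C2-C7 rises to a double bond. The hydrogen travels between two neighbouring carbons, and nothing else in the drawing changes its connections.

A synthetic chemist has two plain questions here. How high is the pass that H2 has to cross? And when somebody quotes the barrier for that pass, which number is meant? Each number below belongs to one and the same saddle point; what differs is the kind of energy quoted.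

Start with the bare number. What follows is electronic energy at ωB97M-V/def2-TZVP on geometries from B3LYP-D3(BJ)/def2-SVP in the gas phase wherever nothing else is named, with each barrier counted from the minimum at the reactant end of the path. The calculation gives this step a barrier in electronic energy above the minimum at the reactant end of the path at ωB97M-V/def2-TZVP//B3LYP-D3(BJ)/def2-SVP in the gas phase that comes to 8.6 kcal/mol.

Now the vibrations come in. Zero-point energy is the vibrational energy that a molecule keeps even at absolute zero. Counting it in, the step has a barrier in electronic energy with zero-point energy above the minimum at the reactant end of the path at ωB97M-V/def2-TZVP//B3LYP-D3(BJ)/def2-SVP in the gas phase that comes to 6.7 kcal/mol. Enthalpy comes next, and here the step shows a barrier in enthalpy above the minimum at the reactant end of the path at ωB97M-V/def2-TZVP//B3LYP-D3(BJ)/def2-SVP in the gas phase that comes to 6.5 kcal/mol. For free energy, the computed value is a barrier in free energy (harmonic, 1 atm) above the minimum at the reactant end of the path at ωB97M-V/def2-TZVP//B3LYP-D3(BJ)/def2-SVP in the gas phase that comes to 6.9 kcal/mol.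

Two choices remain. What does each of them do to the figure? Treat the low modes the other way, and the step shows a barrier in free energy (low modes after Grimme, 1 atm) above the minimum at the reactant end of the path at ωB97M-V/def2-TZVP//B3LYP-D3(BJ)/def2-SVP in the gas phase that comes to 6.8 kcal/mol. Keep the harmonic treatment and change the standard state, and the step shows a barrier in free energy (harmonic, 1 M) above the minimum at the reactant end of the path at ωB97M-V/def2-TZVP//B3LYP-D3(BJ)/def2-SVP in the gas phase that comes to 6.9 kcal/mol. Make both changes, and the step shows a barrier in free energy (low modes after Grimme, 1 M) above the minimum at the reactant end of the path at ωB97M-V/def2-TZVP//B3LYP-D3(BJ)/def2-SVP in the gas phase that comes to 6.8 kcal/mol.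

That leaves the question of where the step leads. The step has a reaction energy in electronic energy between the minima at the two ends of the path at ωB97M-V/def2-TZVP//B3LYP-D3(BJ)/def2-SVP in the gas phase that comes to -58.1 kcal/mol. The path shows a reaction energy in electronic energy between the minima at the two ends of the path at B3LYP-D3(BJ)/def2-SVP in the gas phase that comes to -61.0 kcal/mol.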